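The question: in the step `C[C@@]1(CO)C[C@@H:2]2[CH:3]=[N:9][C@@:7]1(C)[N:6]=[N:1]2>>C[C@@]1(CO)C[CH:2]=[CH:3][N:9]=[C:7]1C.[N:1]#[N:6]`, which bonds change, and how high is the barrier?

C7 is a bridgehead carbon: it carries a methyl group and is bonded to N6, to N9 and to a quaternary carbon that bears a second methyl group and a hydroxymethyl group. C2 is the other bridgehead: it carries one hydrogen and is bonded to N1, to C3 and to a methylene carbon, and that methylene carbon is bonded to the quaternary carbon. Three two-atom bridges thus run between C2 and C7: N1 and N6, joined by a double bond; C3 and N9, also joined by a double bond, with one hydrogen on C3; and the methylene and quaternary carbons. Any two of the bridges, with the bridgeheads, make a six-membered ring.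

The product side holds dinitrogen, `[N:1]#[N:6]`, so N1 and N6 must part from the bicycle. Each has one bond to the carbon framework: C7-N6 breaks and N1-C2 breaks. N6-N1 rises to a triple bond in the departing molecule. With those two bonds gone, the bridge of C3 and N9 is rewritten: C7-N9 rises to a double bond, C2-C3 rises to a double bond, and C3-N9 drops to a single bond. What remains is `C[C:7]1=[N:9][CH:3]=[CH:2]C[C@@]1(C)CO`, a six-membered ring of C2, C3, N9, C7, the quaternary carbon and the methylene carbon. The methyl group on C7 and the two groups on the quaternary carbon keep their places, and no bond to them stands among those that change.

No structure was relaxed in a solvent: each number there rests on single points at the gas-phase geometries and is set against the gas phase; energies are electronic, at B3LYP-D3(BJ)/def2-SVP, the barrier counted from the minimum at the reactant end of the path; 0.5 kcal/mol or less counts as about the same. For this loss of dinitrogen the calculation gives a barrier of 7.4 kcal/mol in the gas phase. In the conductor-like model acetonitrile raises the barrier by 1.5 kcal/mol and toluene raises it by 0.8 kcal/mol. In SMD acetonitrile raises the barrier by 2.0 kcal/mol and toluene raises it by 1.0 kcal/mol. Which of the two continuum models is used, the conductor-like one or SMD, moves the barrier by no more than 0.5 kcal/mol for either solvent. By charge is meant the IAO charge. The labelled atoms as drawn are the bridgehead carbons C2 and C7, the bridge nitrogens N1 and N6, and C3 and N9 of the other unsaturated bridge; at them C7-N6 and N1-C2 break, N6-N1 rises to a triple bond, C7-N9 and C2-C3 rise to double bonds, and C3-N9 drops to a single bond. The labelled atoms bear about as much charge, whatever its sign, at the transition state as at the reactant end of the path. Of every 100 steps computed alike whose labelled atoms bear about as much charge, signs aside, at the transition state, acetonitrile in the conductor-like model lowers the barrier in 54, leaves it about the same in 33 and raises it in 13: this step is one of the 13 with the higher barrier; in SMD acetonitrile raises this step's barrier.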